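`C/[C:5](C1CCCC1)=[S+:3]\[O-:1].CC(=O)[C:4]#[CH:8]`

C5-C8 and O1-C4 are the two bonds to be made in `C/[C:5](C1CCCC1)=[S+:3]\[O-:1].CC(=O)[C:4]#[CH:8]>>CC(=O)[C:4]1=[CH:8][C@@:5](C)(C2CCCC2)[S:3][O:1]1`. As drawn, from left to right, this step is a 1,3-dipolar cycloaddition of a sulfine (a thiocarbonyl oxide) to an alkyne. The sulfine is the partner on the left. Its carbon, C5, carries a methyl group and a cyclopentyl group and is double-bonded to S3. S3 is drawn with a formal positive charge, and it holds O1, which is drawn with a formal negative charge. The chain O1, S3, C5 is the part of this molecule that reacts, and its two outer atoms, O1 and C5, are the ones that each take on a new bond. The alkyne partner is a ketone. Its triple bond joins C4 and C8. C8 is the terminal carbon and carries one hydrogen. C4 carries the acetyl group, with the ketone carbon attached directly to it. The pairing as drawn is definite: C5 is joined to C8, the end with the hydrogen, and O1 is joined to C4, the end with the acetyl group. C5-S3 drops to a single bond. C8-C4, a triple bond in the alkyne, is a double bond in the product. The product holds a new ring of five atoms, made up of O1, S3, C5, C8 and C4, and the formal charges are gone. C4 now bears O1 and the acetyl group, and C8 keeps its hydrogen. C5 is a saturated carbon with four different groups on it, namely methyl, cyclopentyl, S3 and C8, and the drawing fixes its configuration. On geometries from B3LYP-D3(BJ)/def2-SVP throughout: electronic energies in the gas phase, with barriers from the separated molecules. 18.9 kcal/mol at M06-2X/def2-TZVP, 18.4 kcal/mol at ωB97M-V/def2-TZVP: this step's barrier moves by -0.5 kcal/mol between the two. Its class, 511 steps computed alike, has a median of -0.5 kcal/mol for that change, with eight of ten from -1.1 kcal/mol to +0.2 kcal/mol: this step lies inside that span. The class's median move, -0.5 kcal/mol, is small: what counts on a next step of this class computed alike is the allowance: the barrier at M06-2X/def2-TZVP with the median added came within 0.7 kcal/mol of the barrier at ωB97M-V/def2-TZVP in eight of ten or more of these steps. For this step too the sum came within the allowance: 18.4 kcal/mol, 0.0 kcal/mol from its barrier at ωB97M-V/def2-TZVP.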